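Can you walk me through this step, `[nH:8]1c(-n2c(nc(n2)C)C)nc(-c2ccccc2)c[c:3]1=[O:9].[OH2:2]>>n1(nc(C)nc1C)-c1nc(-c2ccccc2)c[c:3]([n:8]1)[OH:9].[OH2:2]`, and tell me what it takes?

Gladly. Let us begin with what the drawing shows. The substrate has a six-membered ring with two nitrogens in it. N8 bears H8, and one neighbour of N8 is C3, which carries O9 as a carbonyl oxygen. The other neighbour of N8 is the ring carbon that bears a triazole ring, attached through a nitrogen and carrying two methyl groups. A phenyl group stands on the ring carbon two atoms round from C3. The second partner is a water molecule, with O2 bonded to H2.

Now set the two sides of the drawing next to each other. O9-H2 and H8-O2 form. N8-H8 and H2-O2 break. In the product, C3 bears O9 as a hydroxyl group, N8 carries no hydrogen, and the water holds H8 in place of H2.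

In kind, the step is a proton shift from a nitrogen to the oxygen of the carbonyl group beside it, with water carrying the proton.

That leaves several questions open. How long are these bonds at the saddle point? How much of each bond is present in that picture? What becomes of the carbon-oxygen bond of the carbonyl group? And how large is the barrier?

Take the lengths to begin with. The saddle point shows lengths of 1.23 Å for O9-H2 and 1.26 Å for H8-O2 and 1.24 Å for N8-H8 and 1.20 Å for H2-O2. For comparison, the bonds that break have N8-H8 of length 1.02 Å in the path's first minimum and H2-O2 at 0.98 Å at the start of the path. The bonds that form have an O9-H2 separation of 0.98 Å at the product end and H8-O2 at 0.97 Å at the product end of the path.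

Now the question of how much bond is present, and a note on the term: the bond orders are Wiberg's, from GFN2-xTB. On the oxygen atoms that receive the hydrogens, the saddle point has a bond order of 0.39 for O9-H2 in the transition structure and a bond order of 0.40 for H8-O2. The bonds that break show a bond order of 0.47 for N8-H8 and a bond order of 0.46 for H2-O2.

What about the carbonyl group, drawn with a double bond in the substrate and a single bond to the hydroxyl group in the product? Here the computation finds a bond order of 1.38 for C3-O9 in the transition state.

That brings us to the energies.

The origin of coordinates and energies is OrbMol v2 (a neural network potential). The potential was built to copy ωB97M-V with def2-TZVPD. A small network taught on like steps at the potential's target DFT level adjusted the electronic energies and left the geometries unchanged.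

Barriers count from the complex of the two partners, as gas-phase electronic energy.

For this step the calculation arrives at a barrier that comes to 14.6 kcal/mol. And for the step as a whole, it has a -1.4 kcal/mol reaction energy from the first minimum to the last, where the products lie together as one complex. Just one starting conformer and arrangement of the partners was followed. Zero-point energy is not part of the electronic energies, while a hydrogen moves in this step.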